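`Fc1ccc([CH2:1]/[CH:10]=[CH:11]\[CH:9]=[CH:6]/[CH:5]=[CH2:8])cc1>>Fc1ccc(/[CH:1]=[CH:10]/[CH:11]=[CH:9]\[CH:6]=[CH:5]/[CH3:8])cc1`

`FC(F)(F)O[CH2:1]/[CH:10]=[CH:11]\[CH:9]=[CH:6]/[CH:5]=[CH2:8]>>FC(F)(F)O/[CH:1]=[CH:10]/[CH:11]=[CH:9]\[CH:6]=[CH:5]/[CH3:8]`

Each of the two reactions drawn here, read from left to right, is a [1,7]-sigmatropic hydrogen shift.

One change between the two drawings, and it sits on C1: the 4-fluorophenyl member has a benzene ring there, bound through a ring carbon, with fluorine on the ring carbon opposite; the trifluoromethoxy member has an oxygen there, and that oxygen carries a carbon with three fluorines. Each reactant is an open chain of seven carbons, in the order C1, C10, C11, C9, C6, C5, C8. C1 is a saturated carbon holding the group and two hydrogens, one of them H1. The three double bonds are C10-C11, C9-C6 and C5-C8, and C8 is a methylene end. For both members, H1 shifts from one end of the chain to the other: H1-C1 breaks and H1-C8 forms. Along the chain, C1-C10 rises to a double bond, C10-C11 drops to a single bond, C11-C9 rises to a double bond, C9-C6 drops to a single bond, C6-C5 rises to a double bond, and C5-C8 drops to a single bond. The changed group stands directly on C1, the carbon whose bond to H1 breaks. Each product is a chain with three double bonds, the group on the double-bonded C1 and a methyl end at C8 that holds H1.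

Every barrier below is an electronic energy at B3LYP-D3(BJ)/def2-SVP; no structure is optimised anew in the solvent model: the geometries are the gas-phase ones; for either member a barrier is the height above the reactant at its lowest located minimum; a gap is called only where it is larger than 1.0 kcal/mol.

In the gas phase, the 4-fluorophenyl member has a barrier of 18.2 kcal/mol and the trifluoromethoxy member one of 19.8 kcal/mol: the 4-fluorophenyl member has the lower barrier, by 1.6 kcal/mol.

In a conductor-like polarizable continuum model of toluene one finds a barrier of 18.6 kcal/mol for the 4-fluorophenyl member and of 20.7 kcal/mol for the trifluoromethoxy member; the gap is 2.1 kcal/mol, and the lower barrier is the 4-fluorophenyl member's.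

Between the gas phase and the conductor-like model of toluene the two barriers move by +0.4 kcal/mol (the 4-fluorophenyl member) and +0.9 kcal/mol (the trifluoromethoxy member); the gap, the trifluoromethoxy member's barrier less the 4-fluorophenyl member's, goes from +1.6 kcal/mol to +2.1 kcal/mol: a move of 0.5 kcal/mol.

Among 164 counted pairs that 66 reactions of the class form, 0.3 kcal/mol is the median size of a barrier's move and 0.1 kcal/mol that of a gap's; eight of ten gaps move by 0.3 kcal/mol or less; where the gap is called in the gas phase, in 102 pairs, the order holds in the conductor-like model of toluene in 98, turns in none and is too close to call in 4; this pair is among those counted.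

When a further pair of the class is taken up, carry the gap over from the gas phase to the conductor-like model of toluene unchanged and allow 0.3 kcal/mol, which covers eight cases of ten; the barriers themselves move at least twice as far: 0.3 kcal/mol in the median against 0.1 kcal/mol; these numbers leave aside how near the continuum model comes to the truth.

For this pair the gap's move is 0.5 kcal/mol: beyond the 0.3 kcal/mol that covers eight cases of ten; the order of the two holds, with the 4-fluorophenyl member the lower in the gas phase as in the conductor-like model of toluene.

How often such an estimate holds was counted on some computed cases of the class; for further cases it may hold less often.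

Outside that comparison, on the same geometries, the more reliable ωB97M-V/def2-TZVP gives gas-phase barriers of 25.2 kcal/mol for the 4-fluorophenyl member and 26.5 kcal/mol for the trifluoromethoxy member.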